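`N#C[C:9]1=[CH:3]C[CH:4]=[CH:5]1.C[CH:1]=[O:2]`

Six atoms make up the ring in which the bonds change at the saddle point: C1 and O2 of the aldehyde, and C3, C9, C5 and C4 of the carbocycle. The two starting molecules are `N#C[C:9]1=[CH:3]C[CH:4]=[CH:5]1`, whose cyano group stands on C9, and `C[CH:1]=[O:2]`, whose methyl group stands on C1. In the product `C[C@H:1]1[C@@H:3]2C[C@@H:4]([CH:5]=[C:9]2C#N)[O:2]1` two bonds are new. C3-C1 forms, and C4-O2 forms. Within the carbocycle, C3-C9 drops to a single bond and C5-C4 drops to a single bond, while C9-C5 rises to a double bond. In the aldehyde, C1-O2 drops to a single bond. The arrangement found at the saddle point is the endo one. The product keeps the methylene bridge between C3 and C4 and carries the oxygen atom as a second bridge between C4 and C1.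

The saddle point and the minima on both sides were optimised at B3LYP-D3(BJ)/def2-SVP in the gas phase; every other level enters as a single point on those geometries. Two questions are then open for this case. How high is the barrier at the level of the geometries? And what does each of the two other levels do to that number?

A convention comes before any energy: what follows is electronic energy at B3LYP-D3(BJ)/def2-SVP in the gas phase wherever nothing else is named, with each barrier counted from the separated molecules.

The shifts are taken in turn, one basis set after the other. For the single points with the basis set of the optimisation, in electronic energy in the gas phase, the change from B3LYP-D3(BJ)/def2-SVP to PBE0-D3(BJ)/def2-SVP//B3LYP-D3(BJ)/def2-SVP lowers the barrier, counted from the separated molecules, by 2.9 kcal/mol. For the single points with the other basis set, in electronic energy in the gas phase, the change from B3LYP-D3(BJ)/def2-SVP to PBE0-D3(BJ)/def2-TZVP//B3LYP-D3(BJ)/def2-SVP moves the barrier, counted from the separated molecules, by 0.2 kcal/mol, which counts as about the same.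

The barriers themselves come in the same order of levels. The optimisation level itself yields a barrier in electronic energy above the separated molecules at B3LYP-D3(BJ)/def2-SVP in the gas phase that comes to 18.2 kcal/mol. Next stands a barrier in electronic energy above the separated molecules at PBE0-D3(BJ)/def2-SVP//B3LYP-D3(BJ)/def2-SVP in the gas phase that comes to 15.3 kcal/mol. The third value is a barrier in electronic energy above the separated molecules at PBE0-D3(BJ)/def2-TZVP//B3LYP-D3(BJ)/def2-SVP in the gas phase that comes to 18.0 kcal/mol.

The reaction energies form a separate matter, again level by level. For the optimisation level the calculation finds a -9.8 kcal/mol reaction energy in electronic energy between the separate, relaxed molecules of the two sides at B3LYP-D3(BJ)/def2-SVP in the gas phase. The second entry is a -18.2 kcal/mol reaction energy in electronic energy between the separate, relaxed molecules of the two sides at PBE0-D3(BJ)/def2-SVP//B3LYP-D3(BJ)/def2-SVP in the gas phase. The series closes with a -13.7 kcal/mol reaction energy in electronic energy between the separate, relaxed molecules of the two sides at PBE0-D3(BJ)/def2-TZVP//B3LYP-D3(BJ)/def2-SVP in the gas phase.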